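Which bonds have to be made and which lost in the step `CC[C:3]#[N+:9][CH2-:8].C1C[C:5](=[O:1])C1>>CC[C:3]1=[N:9][CH2:8][O:1][C:5]12CCC2`, and what separates its two sides?

The step drawn here, read from left to right, is a 1,3-dipolar cycloaddition of a nitrile ylide to a carbonyl group.

Two bonds have to be made, C3-C5 and C8-O1, and no pair of atoms bonded on the left side comes apart on the right. The left side holds two molecules. One is the nitrile ylide `[CH2-:8][N+:9]#[C:3]CC`, a chain in which C3 is the nitrile carbon and bears an ethyl group. N9 carries a formal positive charge and is triply bonded to C3. C8 is a methylene carbon with a formal negative charge. The other molecule is cyclobutanone, `[O:1]=[C:5]1CCC1`, whose carbonyl carbon C5 is a member of a four-membered ring and is doubly bonded to O1. The right side holds one neutral molecule, `CC[C:3]1=[N:9][CH2:8][O:1][C:5]12CCC2`, with no formal charge on any atom. C3-C5 joins the ylide's nitrile carbon to the carbonyl carbon, and C8-O1 joins the methylene end to the carbonyl oxygen. These two new bonds close a five-membered ring of C3, N9, C8, O1 and C5. C5-O1 drops to a single bond. The triple bond between C3 and N9 appears as a double bond in the product. C5 is now a spiro centre, the one atom shared by the five-membered ring and the four-membered ring.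

Throughout this class two molecules become one; each reaction energy is the difference between the separate, relaxed molecules of the two sides: what the product side has, less what the reactant side has; energies, geometries and harmonic frequencies alike come from B3LYP-D3(BJ)/def2-SVP, gas phase; free energies are for ideal gases at 298.15 K, each species at 1 atm. For this step the calculation gives a reaction energy of -54.5 kcal/mol in electronic energy and of -33.7 kcal/mol in free energy: its correction is +20.8 kcal/mol. By itself the entropy term is +16.3 kcal/mol: of two molecules' translation and rotation only one molecule's is left in the product; beside the entropy term stands +4.5 kcal/mol of zero-point energy and thermal enthalpy. For the 22,021 computed steps of whatever class in which two molecules become one, the largest with 28 non-hydrogen atoms, the median correction is +18.1 kcal/mol, four in five from +16.1 kcal/mol to +19.7 kcal/mol; without a class to go by, the estimate is the electronic reaction energy plus 18.1 kcal/mol, give or take 2.0 kcal/mol. That count is mostly of cycloadditions, though, and a whole class of any kind can lie outside its margin, often at about 15 kcal/mol. For the 51 steps counted in this class alone the correction has a median of +19.9 kcal/mol and spans +18.4 kcal/mol to +20.6 kcal/mol in four cases of five; this step lies over that range. The class's rule gives a further step's reaction energy in free energy as its electronic reaction energy plus 19.9 kcal/mol, give or take 1.5 kcal/mol, that range's farthest reach from its median; the margins told here describe the correction's spread, not the reaction energy's accuracy. For this step the coarser estimate is -36.4 kcal/mol, the computed value -33.7 kcal/mol: 2.7 kcal/mol away, outside the coarser rule's margin of 2.0 kcal/mol. By the class's rule the estimate is -54.5 kcal/mol plus 19.9 kcal/mol, or -34.6 kcal/mol: a gap of 0.9 kcal/mol to the computed -33.7 kcal/mol, inside that rule's margin of 1.5 kcal/mol; the nearer estimate is the class's; a step beyond the end of the class's range that lies nearer the median can still lie inside the class's margin, which is that range's longer side.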